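`COC(=O)[C:1]1=[C:9](C(F)(F)F)[CH2:8][S:4](=O)(=O)[CH2:3]1>>COC(=O)[C:1]([C:9](C(F)(F)F)=[CH2:8])=[CH2:3].O=[S:4]=O`

`COC(=O)O[C:1]1=[C:9](C(F)(F)F)[CH2:8][S:4](=O)(=O)[CH2:3]1>>COC(=O)O[C:1]([C:9](C(F)(F)F)=[CH2:8])=[CH2:3].O=[S:4]=O`

The pair shown is made of two reactions of a single class: from left to right as drawn, a cheletropic loss of sulfur dioxide from a 3-sulfolene to a diene each time.

Both reactions start from the same five-membered ring on the left-hand side: C1, C9, C8, S4 and C3, with a double bond between C1 and C9, two oxygen atoms on S4 and a trifluoromethyl group on C9. On the right-hand side of each stand two molecules: sulfur dioxide, which holds S4 and its two oxygen atoms, and an open-chain diene whose carbon chain runs C3, C1, C9, C8. The ring is gone. In both reactions alike, C8-S4 and C3-S4 break. C8-C9 rises to a double bond, C1-C3 rises to a double bond, and C9-C1 drops to a single bond. The one group that is changed stands on C1, on both sides of the arrow. In the methoxycarbonyl member, C1 bears the group through its carbonyl carbon. In the methoxycarbonyloxy member, an oxygen atom links C1 to the carbonyl carbon. In each member the group sits directly on C1, an atom whose bonds change. On the left-hand side, C1 is a ring atom next to C3, one of the two carbon atoms bonded to S4. On the right-hand side, C1 is an inner carbon of the diene, bonded to the methylene end C3 and to C9.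

The reaction energies compared are electronic ones, for the gas phase; lower means further towards the negative; at 1.0 kcal/mol or less apart, two reaction energies are too close to call; a reaction energy is, for both members, the difference between the separate, relaxed molecules of the two sides, left-hand side subtracted from right-hand side; the same structures, those optimised at B3LYP-D3(BJ)/def2-SVP, are used at both levels.

The methoxycarbonyl member has a reaction energy of 14.0 kcal/mol at M06-2X/def2-TZVP, the methoxycarbonyloxy member one of 14.2 kcal/mol; with a difference of 0.2 kcal/mol no lower member is named.

The reaction energies at ωB97M-V/def2-TZVP are 14.4 kcal/mol (the methoxycarbonyl member) and 16.1 kcal/mol (the methoxycarbonyloxy member): the methoxycarbonyl member is lower in reaction energy by 1.7 kcal/mol.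

Run the methoxycarbonyloxy member's reaction forwards and the methoxycarbonyl member's backwards, on paper: the energy of that exchange is the methoxycarbonyloxy member's reaction energy less the methoxycarbonyl member's.

Putting ωB97M-V/def2-TZVP in place of M06-2X/def2-TZVP shifts the methoxycarbonyl member's reaction energy by +0.4 kcal/mol and the methoxycarbonyloxy member's by +1.9 kcal/mol; the difference between the two changes by 1.5 kcal/mol, from +0.2 kcal/mol to +1.7 kcal/mol.

Within the class (397 counted pairs from 293 reactions), this change of level shifts a reaction energy by 0.9 kcal/mol and the difference within a pair by 0.2 kcal/mol, median sizes; in eight pairs out of ten the difference changes by at most 0.5 kcal/mol; 300 pairs can be ranked at M06-2X/def2-TZVP, and at ωB97M-V/def2-TZVP the ranking is unchanged in 285, reversed in none and lost, as too close, in 15; this pair was itself counted.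

On a further pair from this class, no correction is applied: the difference at M06-2X/def2-TZVP is taken over at ωB97M-V/def2-TZVP, and eight times out of ten that misses by 0.5 kcal/mol or less; in 285 of the 300 ranked pairs the lower member stays the same; single reaction energies are shifted at least twice as much, 0.9 kcal/mol against 0.2 kcal/mol in the median; agreement between the two settings is counted; the accuracy of either level is a separate matter.

Carried over unchanged, this pair's difference would be off by 1.5 kcal/mol, outside the 0.5 kcal/mol allowed; the call is too close at M06-2X/def2-TZVP; at ωB97M-V/def2-TZVP the lower reaction energy belongs to the methoxycarbonyl member.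

How often such an estimate holds was counted on some computed cases of the class; for further cases it may hold less often.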